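As drawn, the nitrone `C=CC[N+:4](=[CH2:1])[O-:5]` carries an unsubstituted methylene end at C1, a formally positive N4 that bears the allyl group, and a formally negative O5. Its partner `[CH:8]#[C:7]Br` has the bromine atom on C7 and a hydrogen atom on C8. In the product `C=CC[N:4]1[CH2:1][CH:8]=[C:7](Br)[O:5]1` the new bonds C1-C8 and O5-C7 close a ring of five atoms, the formal charges are gone, and the bromine atom stands on the ring carbon next to oxygen. The allyl group is joined to N4 through a methylene carbon and takes no part in the bonds that change.

The forecaster reasoned that an alkyne with a weakly polarised triple bond would make the addition moderately demanding, and that the nitrone would have to bend on the way to the saddle point. It thought that bromine should help a little by induction and should also get in the way near O5. The forecaster assumed that the allyl group would stay inert. For the reaction energy, the forecaster argued that trading pi bonds for two sigma bonds should release much energy, and it thought that the weak nitrogen-oxygen bond kept in the ring would temper the release.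

A convention is needed at this point: unless something else is named, an energy here is an electronic energy at ωB97M-V/def2-TZVP on geometries from B3LYP-D3(BJ)/def2-SVP in the gas phase, and a barrier is counted from the separated molecules. For this saddle point the calculation finds an 11.3 kcal/mol barrier in electronic energy above the separated molecules at ωB97M-V/def2-TZVP//B3LYP-D3(BJ)/def2-SVP in the gas phase. On the height of the climb, the blind forecast of 14.0 kcal/mol for the barrier in electronic energy above the separated molecules at ωB97M-V/def2-TZVP//B3LYP-D3(BJ)/def2-SVP in the gas phase came out 2.7 kcal/mol too high. The energy of the ring closure comes out as a reaction energy of -56.3 kcal/mol in electronic energy between the separate, relaxed molecules of the two sides at ωB97M-V/def2-TZVP//B3LYP-D3(BJ)/def2-SVP in the gas phase. The blind forecast of -42.0 kcal/mol for the reaction energy in electronic energy between the separate, relaxed molecules of the two sides at ωB97M-V/def2-TZVP//B3LYP-D3(BJ)/def2-SVP in the gas phase came out 14.3 kcal/mol too high.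

The same saddle point can be quoted with other numbers: keeping the structures of the saddle point and of the minima on both sides as B3LYP-D3(BJ)/def2-SVP gave them, the barrier in electronic energy above the separated molecules in the gas phase is 7.1 kcal/mol at B3LYP-D3(BJ)/def2-SVP, 11.5 kcal/mol at B3LYP/6-31G(d), 5.6 kcal/mol at B3LYP-D3(BJ)/6-31G(d), 13.3 kcal/mol at ωB97X-D/def2-TZVP and 11.3 kcal/mol at ωB97M-V/def2-TZVP. Set against the level of the geometry itself, in electronic energy in the gas phase, the change from B3LYP-D3(BJ)/def2-SVP to B3LYP/6-31G(d)//B3LYP-D3(BJ)/def2-SVP raises the barrier, counted from the separated molecules, by 4.4 kcal/mol. With the dispersion term kept, in electronic energy in the gas phase, the change from B3LYP-D3(BJ)/def2-SVP to B3LYP-D3(BJ)/6-31G(d)//B3LYP-D3(BJ)/def2-SVP lowers the barrier, counted from the separated molecules, by 1.5 kcal/mol. Finally, in electronic energy in the gas phase, the change from B3LYP-D3(BJ)/def2-SVP to ωB97X-D/def2-TZVP//B3LYP-D3(BJ)/def2-SVP raises the barrier, counted from the separated molecules, by 6.2 kcal/mol.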